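`C[CH2:8][OH:3].CC(C)(C)OC[CH:7]=[O:6]>>C[CH:8]=[O:3].CC(C)(C)OC[CH2:7][OH:6]`

`C[CH2:8][OH:3].C1COC(C[CH:7]=[O:6])O1>>C[CH:8]=[O:3].C1COC(C[CH2:7][OH:6])O1`

The pair shown is made of two reactions of a single class: each time, from left to right as drawn, an uncatalysed transfer of two hydrogens from an alcohol to a carbonyl group.

Both reactions start from the same alcohol, ethanol, and both end in the same aldehyde, acetaldehyde, so the work of telling them apart falls on the other partner. In ethanol, C8 carries H8 and O3 carries H3. Beside it, on the left-hand side of the tert-butoxy member and of the 1,3-dioxolan-2-yl member, stands an aldehyde with its carbonyl carbon C7 and carbonyl oxygen O6. On the right-hand side, that aldehyde has become a primary alcohol. In both members, the right-hand side has two bonds that the left-hand side lacks, H8-C7 and H3-O6, while H8-C8 and O3-H3 are gone. C8-O3 rises to a double bond, and C7-O6 drops to a single bond. The one group that changes hangs on the methylene carbon bonded to C7. In the tert-butoxy member, that carbon holds the tert-butoxy group through its oxygen. In the 1,3-dioxolan-2-yl member, it holds a five-membered ring with two oxygens, attached through the ring carbon between them. On both sides of each reaction, the group stands one carbon away from C7, on no atom whose bonds change.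

Only the kind of energy changes; level and medium stay B3LYP-D3(BJ)/def2-SVP and the gas phase; two reaction energies within 1.0 kcal/mol of each other are too close to call; otherwise the more negative one is named as the lower; structures are not part of the comparison: reactants and products are those of B3LYP-D3(BJ)/def2-SVP, and so are the harmonic frequencies; both reaction energies are defined alike: the difference between the separate, relaxed molecules of the two sides, with the left-hand side subtracted; the conditions behind a free energy are an ideal gas at 1 atm for each molecule, and 298.15 K.

For the reaction energy in electronic energy the calculation returns -5.0 kcal/mol for the tert-butoxy member and -4.6 kcal/mol for the 1,3-dioxolan-2-yl member; with a difference of 0.4 kcal/mol no lower member is named.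

Taken in free energy, the reaction energy is -5.0 kcal/mol in the tert-butoxy member's case and -3.8 kcal/mol in the 1,3-dioxolan-2-yl member's; the tert-butoxy member's reaction energy is the lower of the two, by 1.2 kcal/mol.

The difference, the 1,3-dioxolan-2-yl member's reaction energy less the tert-butoxy member's, is what a formal exchange would cost or give: the 1,3-dioxolan-2-yl member's reaction forwards together with the tert-butoxy member's backwards.

As the kind of energy changes, the tert-butoxy member's reaction energy shifts by 0.0 kcal/mol, the 1,3-dioxolan-2-yl member's by +0.8 kcal/mol; that takes the difference from +0.4 kcal/mol to +1.2 kcal/mol: a change of 0.8 kcal/mol.

Within the class (242 counted pairs from 215 reactions), this change of the kind of energy shifts a reaction energy by 0.9 kcal/mol and the difference within a pair by 0.4 kcal/mol, median sizes; in eight pairs out of ten the difference changes by at most 0.9 kcal/mol; a lower member is named in electronic energy in 153 pairs; in free energy that member stays lower in 142, gives way in none, and the call is too close in 11; this pair is one of the pairs counted for the class.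

Looking ahead to the next pair of this class, take the difference in free energy to be its value in electronic energy: within 0.9 kcal/mol of that value eight times out of ten; the ranking is kept in 142 of 153 ranked pairs; single reaction energies are shifted at least twice as much, 0.9 kcal/mol against 0.4 kcal/mol in the median; what is measured is the change of the kind of energy, not the error of the harmonic treatment.

This pair: a change of 0.8 kcal/mol in the difference, within the 0.9 kcal/mol that covers eight pairs in ten; the call is too close in electronic energy; in free energy the lower reaction energy belongs to the tert-butoxy member.

How often such an estimate holds was counted on some computed cases of the class; for further cases it may hold less often.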